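Which bonds have to be made and broken, and between which labelled atoms, in the step `CO[c:1]1[n:9][n:8][cH:4][n:2][n:10]1.[CH:11]#[CH:7]>>CO[C@:1]12[N:9]=[N:8][C@H:4]([N:2]=[N:10]1)[CH:7]=[CH:11]2`? As drawn, from left to right, this step is a Diels-Alder reaction of an azine with an alkyne. C1-C11 and C4-C7 are the two bonds that form, and no drawn bond breaks. The azine is a tetrazine, a six-membered ring that runs C1, N9, N8, C4, N2, N10, with its two carbons at opposite positions. C1 carries a methoxy group through its oxygen, and C4 carries a hydrogen. The alkyne is ethyne, with C11 and C7 joined by a triple bond and one hydrogen on each. C11-C7 drops from a triple to a double bond. C1-N9, C1-N10, N2-C4 and N8-C4 each drop to a single bond. N9-N8 and N10-N2 each rise to a double bond. The product is bicyclic, with C1 and C4 as bridgeheads joined by three two-atom bridges: N9 and N8, N10 and N2, C11 and C7. C1 has four neighbours in the product: the methoxy oxygen, N9, N10 and C11. The four neighbours of C4 are hydrogen, N8, N2 and C7. The level is B3LYP-D3(BJ)/def2-SVP throughout, and the kind of energy is electronic; each barrier stands above the separated molecules; the structures are the gas-phase ones throughout, and a solvent model is laid on them in single-point calculations. This step's barrier is 16.7 kcal/mol in a conductor-like polarizable continuum model of acetonitrile and 17.9 kcal/mol in the SMD (solvation model based on density) continuum model of acetonitrile: a change of +1.2 kcal/mol. Taking the 57 counted steps of the class together, eight of ten shifts lie from +1.4 kcal/mol to +2.5 kcal/mol, around a median of +2.0 kcal/mol; this step is one of the counted; it lies below that span. With a further step of the class in view, the barrier in the SMD model of acetonitrile is estimated as the one in the conductor-like model of acetonitrile plus 2.0 kcal/mol; the margin on that is 0.6 kcal/mol, the farthest that the span runs from its median; the margin is as wide as the shift scatters in the class and says nothing of a model's accuracy. Worked through for this step, 16.7 kcal/mol plus 2.0 kcal/mol equals 18.7 kcal/mol, while the SMD model of acetonitrile gives 17.9 kcal/mol, so that 0.8 kcal/mol lies between the two, outside the margin; without the 2.0 kcal/mol of the rule the gap is 1.2 kcal/mol.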